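In `[F:8][C:2][F:4].CC(C)(c1ccc([N+](=O)[O-])cc1)[C:7]#[CH:6]>>CC(C)(c1ccc([N+](=O)[O-])cc1)[C:7]1=[CH:6][C@@:2]1([F:8])[F:4]`, two bonds have to be made, C2-C6 and C2-C7, and none has to be broken. As drawn, from left to right, this step is an addition of a singlet carbene to an alkyne (a cyclopropene forms). The carbene `[F:8][C:2][F:4]` is difluorocarbene, a neutral carbon C2 with two bonds, one to F8 and one to F4, and with no hydrogen. The alkyne `[CH:6]#[C:7]C(C)(C)c1ccc([N+](=O)[O-])cc1` is terminal, with the triple bond C6-C7 at the end of the chain. C6 bears one hydrogen. C7 bears a carbon with two methyl groups and a benzene ring, and this carbon has no hydrogen. The benzene ring has a nitro group para to the point of attachment, with a formal positive charge on its nitrogen and a formal negative charge on one of its oxygens. C2 attaches to both C6 and C7, which gives a three-membered ring of C2, C6 and C7 in the product `CC(C)([C:7]1=[CH:6][C:2]1([F:8])[F:4])c1ccc([N+](=O)[O-])cc1`. C6-C7 drops to a double bond inside that ring. C2 ends with four bonds, two to fluorine and two to ring carbons. F8 and F4 are the same element, so C2 is no stereocentre. Nothing was optimised in a solvent model: the gas-phase geometries are kept, and the energy in such a model is computed on them as they are; barriers are told in electronic energy, at B3LYP-D3(BJ)/def2-SVP; as its zero a barrier has the separated molecules. This step's barrier is 5.1 kcal/mol in a conductor-like polarizable continuum model of acetonitrile and 3.2 kcal/mol in the SMD (solvation model based on density) continuum model of acetonitrile; that makes a shift of -1.9 kcal/mol. Among the steps counted for the class, 95 in all, the median shift of the barrier is -1.9 kcal/mol; eight of ten lie between -2.2 kcal/mol and -1.3 kcal/mol; this step is one of the counted; it lies within that span. If a further step of this class is in question, its barrier in the conductor-like model of acetonitrile less 1.9 kcal/mol stands for the one in the SMD model of acetonitrile, plus or minus 0.6 kcal/mol, the span's greatest distance from the median; the margin is as wide as the shift scatters in the class and says nothing of a model's accuracy. Put to this step, the rule gives 5.1 kcal/mol less 1.9 kcal/mol, or 3.2 kcal/mol: to the tenth the barrier computed in the SMD model of acetonitrile; with nothing taken off the gap would be 1.9 kcal/mol. On the same geometries the more reliable ωB97M-V/def2-TZVP puts this step's gas-phase barrier 7.3 kcal/mol higher than B3LYP-D3(BJ)/def2-SVP does.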